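I start with what sits on each reacting atom. In `C=[N:5][C:1]#N`, N5 carries a methylene end through a double bond, and its other neighbour is C1, the carbon of a cyano group. In `N[C:7]#[N:6]`, C7 carries an amino group and is tied to N6 by a triple bond, and N6 has no other neighbour. Neither partner as drawn holds a ring. The change as drawn is `C=[N:5][C:1]#N.N[C:7]#[N:6]>>C=[N:5]/[C:7](N)=[N:6]\[C:1]#N`.

Read the two ends against each other and the cyano group has changed its nitrogen: C1 sits on N5 in the starting material and on N6 in the drawn product. Two bonds form, C7-N5 and N6-C1, and one breaks, N5-C1. C7 keeps its amino group and now also carries N5, which keeps its methylene end. C7-N6 is drawn triple on the left and double on the right. The reacting atoms N5, C1, N6 and C7 make a ring of four atoms at the transition state. Three things stay open for me: the height of the climb, where its top lies, and the order in which the bonds change.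

For the numbers from here on, unless something else is named, an energy here is an electronic energy at B3LYP-D3(BJ)/def2-SVP in the gas phase, and a barrier is counted from the complex of the two partners. Bond orders are Wiberg bond orders in the IAO basis and charges are IAO charges.

In the calculation, the atoms to watch are C7 and N5, with C1 beside them. 1% into the stretch of the path in which the bonds change, the electronic energy at B3LYP-D3(BJ)/def2-SVP in the gas phase stands at 24.9 kcal/mol above the complex of the two partners; C7-N5 is 2.09 Å long (bond order 0.12), N6-C1 is 2.57 Å long (0.02), N5-C1 is 1.34 Å long (1.16).

Do the bonds change together or one after the other? Along the path N6-C1 lags behind C7-N5, and along the path N5-C1 lags behind C7-N5. Along the path the bonds change in one stage. Where does each new bond reach the midpoint of its change? C7-N5 reaches half of its change at 27% of the stretch of the path in which the bonds change, and N6-C1 reaches half of its change at 61% of that stretch.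

How high is the top of the climb? The calculation gives a barrier of 55.0 kcal/mol in electronic energy above the complex of the two partners at B3LYP-D3(BJ)/def2-SVP in the gas phase. Beside it stands a barrier of 59.1 kcal/mol in electronic energy above the complex of the two partners at ωB97M-V/def2-TZVP//B3LYP-D3(BJ)/def2-SVP in the gas phase.

Where on the path does that top lie? The transition state comes at 48% of the stretch of the path in which the bonds change, and judged by how far the bond changes have come, the transition state is central. Which of the bonds has come the furthest at that point? At the transition state, C7-N5 is further along than N6-C1, and at the transition state, N5-C1 is less advanced than C7-N5.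

Then the atom to watch is C1, the cyano carbon that N5 gives up and N6 takes on. 74% into the stretch of the path in which the bonds change, the electronic energy at B3LYP-D3(BJ)/def2-SVP in the gas phase stands at 41.9 kcal/mol above the complex of the two partners; C7-N5 is 1.41 Å long (bond order 1.00), N6-C1 is 1.56 Å long (0.88), N5-C1 is 1.69 Å long (0.47). At 74% of that stretch the path is not yet at its end: the energy there lies 66.4 kcal/mol above the minimum at the product end of the path. The step as a whole comes with a -24.5 kcal/mol reaction energy in electronic energy between the minima at the two ends of the path at B3LYP-D3(BJ)/def2-SVP in the gas phase.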